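`CC(=O)[N-:1][N+:8](C)=[CH2:2].COB(OC)[C:6]#[CH:7]>>COB(OC)[C:6]1=[CH:7][N:1](C(C)=O)[N:8](C)[CH2:2]1`

`CC(=O)[N-:1][N+:8](C)=[CH2:2].CC(C)[C:6]#[CH:7]>>CC(=O)[N:1]1[N:8](C)[CH2:2][C:6](C(C)C)=[CH:7]1`

One class holds both reactions shown: taken from left to right as drawn, either one is a 1,3-dipolar cycloaddition of an azomethine imine to an alkyne.

Both reactions start from the same azomethine imine: N1 carries the acetyl group and the negative formal charge, N8 carries a methyl group and the positive formal charge, and C2 is the methylene end, double-bonded to N8. Its partner on the left-hand side is a terminal alkyne, C6 triple-bonded to C7, with a hydrogen on C7. The right-hand side of each reaction is one neutral molecule, a five-membered ring of N1, N8, C2, C6 and C7. Two bonds form, for both members alike: C2-C6 and N1-C7. C2-N8 drops to a single bond, C6-C7 is a double bond in the ring, and the two formal charges are gone. No bond is drawn as lost outright. The one group that is changed sits on C6: in the dimethoxyboryl member a boron bearing two methoxy groups, in the isopropyl member a carbon bearing two methyl groups. On the left-hand side it stands on an alkyne carbon, on the right-hand side on a ring carbon of the double bond, and in each case directly on an atom whose bonds change.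

One definition serves both members: right-hand side less left-hand side, taken between the separate, relaxed molecules of the two sides; only the medium changes; the reaction energies stay electronic and at B3LYP-D3(BJ)/def2-SVP; the four numbers rest on the structures optimised in the gas phase; which member has the lower, that is the more negative, reaction energy is said only for differences above 1.0 kcal/mol.

In the gas phase the dimethoxyboryl member shows a reaction energy of -63.3 kcal/mol, the isopropyl member one of -64.0 kcal/mol; with a difference of 0.7 kcal/mol no lower member is named.

Taken in a conductor-like polarizable continuum model of acetonitrile, the reaction energy is -58.2 kcal/mol in the dimethoxyboryl member's case and -59.8 kcal/mol in the isopropyl member's; the difference comes to 1.6 kcal/mol, and the lower value belongs to the isopropyl member.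

The difference, the isopropyl member's reaction energy less the dimethoxyboryl member's, is what a formal exchange would cost or give: the isopropyl member's reaction forwards together with the dimethoxyboryl member's backwards.

The step from the gas phase to the conductor-like model of acetonitrile changes the reaction energy of the dimethoxyboryl member by +5.1 kcal/mol and that of the isopropyl member by +4.2 kcal/mol; the difference between the two changes by 0.9 kcal/mol, from -0.7 kcal/mol to -1.6 kcal/mol.

The count for this class covers 263 pairs built from 257 reactions: by size, reaction energies shift by 5.7 kcal/mol in the median and differences change by 0.6 kcal/mol; eight in ten differences change by no more than 1.3 kcal/mol; ranking is possible in the gas phase for 197 pairs: in the conductor-like model of acetonitrile the ranking comes out the same in 179, opposite in none, too close to call in 18; this pair is one of the pairs counted for the class.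

For a pair of the class that was not counted, estimate the difference in the conductor-like model of acetonitrile by the one in the gas phase; eight times out of ten the two lie within 1.3 kcal/mol; the ranking is kept in 179 of 197 ranked pairs; a difference changes by 0.6 kcal/mol in the median, a reaction energy on its own shifts by 5.7 kcal/mol: at least twice as much; the 1.3 kcal/mol reflects how the differences scatter, not how accurate the continuum model is.

This pair: a change of 0.9 kcal/mol in the difference, within the 1.3 kcal/mol that covers eight pairs in ten; no ranking can be given in the gas phase; in the conductor-like model of acetonitrile the isopropyl member is the lower.

How often such an estimate holds was counted on some computed cases of the class; for further cases it may hold less often.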